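As drawn, `C[N+:4]([CH-:9][C:8](F)=[CH2:3])=[CH2:7]>>C[N:4]1[CH:9]=[C:8](F)[CH2:3][CH2:7]1` has a methyl group on N4, next to the methylene end C7, and a fluorine atom on C8, next to the methylene end C3. As drawn, from left to right, this step is a 1,5-electrocyclisation of a C-vinyl azomethine ylide. C7 and C3 carry two hydrogen atoms each and no other group. The reactant, an open chain, carries a formal positive charge on N4 and a formal negative charge on C9, which bears one hydrogen atom. In this chain N4-C7 and C8-C3 are double bonds, and C9-C8 is a single bond. The product is a neutral five-membered ring with one nitrogen atom and one carbon-carbon double bond. The new bond on the product side is C7-C3, and it closes that ring. N4-C7 drops to a single bond, C8-C3 drops to a single bond, and C9-C8 rises to a double bond. No bond is gone outright, and both formal charges are gone on the product side. Both reaction energies are differences between the reactant and the product, each at its lowest located minimum, product side less reactant side; in this class one molecule becomes another; the geometries, the harmonic frequencies and the energies all come from one level, B3LYP-D3(BJ)/def2-SVP in the gas phase. For this step the calculation gives a reaction energy of -31.9 kcal/mol in electronic energy and of -29.8 kcal/mol with zero-point energy: its correction is +2.1 kcal/mol. The correction is a change in zero-point energy, the energy that every vibration keeps even at absolute zero: no molecule is gained or lost here, so the correction reflects stiffer or softer vibrations, not more or fewer of them. Over 14,077 computed steps of every class in which one molecule becomes another (up to 26 non-hydrogen atoms), the median of the corrections is 0.0 kcal/mol and four in five fall between -0.9 kcal/mol and +1.8 kcal/mol; a step of an unknown class can go by its electronic reaction energy alone, give or take 1.8 kcal/mol. Narrowed to this class (124 counted steps) the median correction is +2.1 kcal/mol and four in five fall between +1.8 kcal/mol and +2.5 kcal/mol; this step's own correction lies inside that range. The class's rule gives a further step's reaction energy with zero-point energy as its electronic reaction energy plus 2.1 kcal/mol, give or take 0.4 kcal/mol, as far as that range reaches from the median; what the margin covers is the correction's spread, not the error of a reaction energy. This step by the coarser rule: -31.9 kcal/mol unchanged, against -29.8 kcal/mol from the calculation, a gap of 2.1 kcal/mol, outside that rule's margin of 1.8 kcal/mol. The class's rule on this step: -31.9 kcal/mol plus 2.1 kcal/mol gives -29.8 kcal/mol, which is the computed value to the tenth; here the class's rule comes nearer.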